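`Fc1ccc(-[n:4]2[n:7][n:2][c:3](-c3ccccc3)[n:1]2)cc1`

Student: When this tetrazole gives up dinitrogen, how far along its path does the saddle point lie, and where does that place it among steps of its class?

Tutor: C3-N2 and N4-N7 are the two bonds that have to break, and the reaction as drawn shows them: `Fc1ccc(-[n:4]2[n:7][n:2][c:3](-c3ccccc3)[n:1]2)cc1>>Fc1ccc([N-:4][N+:1]#[C:3]c2ccccc2)cc1.[N:7]#[N:2]`. No bond has to be made between atoms that were apart. As drawn, from left to right, this step is a loss of dinitrogen from a 2,5-disubstituted tetrazole to a nitrile imine.

Take the left side of the arrow to begin with. The reactant is a five-membered ring of four nitrogens and one carbon, and its atoms run N4, N7, N2, C3, N1 and back to N4. N4 carries a para-fluorophenyl group. C3 carries a plain phenyl group. N7, N2 and N1 carry no substituent; each is a bare ring nitrogen. N1 stands between the two substituted atoms, C3 and N4, while N7 and N2 lie side by side on the other arc of the ring.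

Now go to the right side. Breaking C3-N2 and N4-N7 opens the ring at two places, and the pair between those cuts, N7 with N2, leaves as a free molecule of dinitrogen. N7-N2 becomes the triple bond of that molecule. What stays behind is an open chain: the phenyl group on C3, C3 joined to N1, N1 joined to N4, and the para-fluorophenyl group on N4. C3-N1 is drawn there as a triple bond. N1 bears a formal positive charge and N4 a formal negative one, and the chain as a whole is neutral. That chain is the nitrile imine. Each substituent stays on the atom that held it in the ring, so the phenyl group stands at the carbon end of the chain and the para-fluorophenyl group at the nitrogen end. One molecule goes in and two come out.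

So there are two breaking bonds to watch along the path, C3-N2 and N4-N7, from the closed ring at one end to the separated products at the other.

How far a bond has come means the share that it has made of its change in Wiberg bond order between the path's two ends; energies are electronic, at B3LYP-D3(BJ)/def2-SVP, in the gas phase, counted from the minimum at the reactant end of the path. The barrier comes to 38.5 kcal/mol, the reaction energy to +18.5 kcal/mol. At the saddle point C3-N2 measures 1.79 Å (bond order 0.52) and N4-N7 measures 2.22 Å (bond order 0.28). There the two breaking bonds have come 69% of their way on the mean; in its class, 74 steps computed alike, the median is 68% and eight of ten lie between 67% and 71%: this step lies inside that span. These steps split at their median reaction energy, +20.4 kcal/mol: the less uphill half has its saddle points at a median of 68%, the other half at 69%: within a point of each other: in this class the two halves do not part; this step is of the less uphill half. Beside two other classes computed alike, from the most downhill on, each with its median reaction energy and the median of how far the bonds have come at its saddle points: a 1,3-dipolar cycloaddition of a sulfine (a thiocarbonyl oxide) to an alkyne, 405 steps: -57.5 kcal/mol, 30%; a [2+2] cycloaddition of a ketene with an alkene to a cyclobutanone, 53 steps: -28.4 kcal/mol, 41%; this step's class, 74 steps: +20.4 kcal/mol, 68%. Eight of ten or more of the steps of this step's class keep within 3 points of its median; allow for as much on a next step of the class. At the more reliable ωB97M-V/def2-TZVP the median reaction energy for the 1,3-dipolar cycloaddition of a sulfine to an alkyne would be about -50 kcal/mol in place of -57.5 kcal/mol.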